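Start with what sits on and next to the reacting atoms in the drawing: `[CH:3]#[N+:5][S-:8].C[C:2](C)=[CH:4]C=O>>C[C:2]1(C)[S:8][N:5]=[CH:3][C@H:4]1C=O`. The step drawn here, read from left to right, is a 1,3-dipolar cycloaddition of a nitrile sulfide to an alkene.

The nitrile sulfide is an unbranched chain of three heavy atoms: C3, N5 and S8, in that order. C3, at one end, carries one hydrogen beside its triple bond to N5. N5, in the middle, carries the formal plus charge and has no hydrogen. S8, at the other end, carries the formal minus charge and is bonded to N5 alone.

The alkene has two different ends. C2 carries two methyl groups and no hydrogen. C4 carries one hydrogen and the aldehyde group, whose carbonyl carbon is bonded directly to C4. The aldehyde group takes no part in the bond changes: its carbon-oxygen double bond is drawn unchanged on both sides of the arrow.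

The two ends of the three-atom chain join the two ends of the double bond. C3 bonds to C4, the carbon with the aldehyde group, and S8 bonds to C2, the carbon with the two methyl groups. Two bonds form in this way, C3-C4 and S8-C2. C4-C2 drops to a single bond, and C3-N5, triple on the left of the arrow, is a double bond on the right.

The product has no formal charges. Its new ring has five members and holds sulfur and nitrogen side by side, with the two methyl groups on the carbon bonded to sulfur and with C4 as a stereocentre carrying hydrogen and the aldehyde group.

Both barriers count from the separated molecules, at B3LYP-D3(BJ)/def2-SVP, with geometries and harmonic frequencies of that level, as ideal gases at 298.15 K and 1 atm each; in this class two molecules meet at the saddle point. The Gibbs free energy of activation is the electronic barrier plus the changes in zero-point energy and thermal enthalpy, plus the entropy term, which is minus the temperature times the change in entropy. The barrier goes from 4.7 kcal/mol in electronic energy to 17.3 kcal/mol in free energy: by +12.6 kcal/mol. Two molecules become one unit at the saddle point, so free motion turns into vibration: the entropy term alone comes to +12.2 kcal/mol. 491 reactions counted for the class: a median correction of +13.3 kcal/mol, four in five between +12.2 kcal/mol and +14.8 kcal/mol; here it lies inside that range. A margin of 1.5 kcal/mol around the electronic barrier plus 13.3 kcal/mol took in at least four in five of these reactions: keep it for a further reaction. This reaction's own sum, 18.0 kcal/mol, misses the computed 17.3 kcal/mol by 0.7 kcal/mol: inside the margin.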